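Student: One saddle point, yet I see several barriers quoted for it, so which number is "the barrier"?

Tutor: Let us take one step and work through it patiently, beginning with the drawing: `COC(OC)[C:5](=[C:4]=[O:9])[C:10](C)=[O:8].[CH:3]#[CH:7]>>COC(OC)[c:5]1[c:4](=[O:9])[cH:7][cH:3][o:8][c:10]1C`. In the molecule with the two methoxy groups, C5 carries three things: a dimethoxymethyl group, the carbon C4, which is doubly bonded to both C5 and O9, and the carbon C10, which bears a methyl group and the carbonyl oxygen O8. The other molecule is the bare alkyne: C3 and C7 each hold one hydrogen and nothing else. The drawing asks for two new bonds, O8-C3 and C4-C7. C10-C5 rises to a double bond. O8-C10 drops to a single bond, C5-C4 drops to a single bond, and C3-C7 drops from a triple to a double bond. The product holds a six-membered ring with one oxygen in it and a carbonyl group on that ring.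

The step drawn here, read from left to right, is a [4+2] cycloaddition of an alpha-oxoketene with an alkyne to a 4H-pyran-4-one.

Now the open questions. How high does the saddle point stand above the starting materials? Does that height move when we change the kind of energy? Does it move when the count starts somewhere else? And where does the step end?

We need a convention before any energy can be named. Barriers are counted from the separated molecules; unless something else is named they are given in electronic energy, in the gas phase, at ωB97M-V/def2-TZVP//B3LYP-D3(BJ)/def2-SVP. For this step the calculation finds a 24.9 kcal/mol barrier in electronic energy above the separated molecules at ωB97M-V/def2-TZVP//B3LYP-D3(BJ)/def2-SVP in the gas phase. That is the bare starting point, and now we walk from one kind of energy to the next. Zero-point energy enters with a 26.1 kcal/mol barrier in electronic energy with zero-point energy above the separated molecules at ωB97M-V/def2-TZVP//B3LYP-D3(BJ)/def2-SVP in the gas phase. Enthalpy comes next, with a 25.1 kcal/mol barrier in enthalpy above the separated molecules at ωB97M-V/def2-TZVP//B3LYP-D3(BJ)/def2-SVP in the gas phase. Free energy brings us to a 36.7 kcal/mol barrier in free energy (harmonic, 1 atm) above the separated molecules at ωB97M-V/def2-TZVP//B3LYP-D3(BJ)/def2-SVP in the gas phase. A separate treatment of the low modes brings a 36.8 kcal/mol barrier in free energy (low modes after Grimme, 1 atm) above the separated molecules at ωB97M-V/def2-TZVP//B3LYP-D3(BJ)/def2-SVP in the gas phase.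

One more choice remains for a free energy. The standard state says at which fixed concentration of dissolved species, or fixed pressure of a gas, a free energy is referred. On the molar standard state the calculation arrives at a 34.8 kcal/mol barrier in free energy (harmonic, 1 M) above the separated molecules at ωB97M-V/def2-TZVP//B3LYP-D3(BJ)/def2-SVP in the gas phase. Its counterpart with the low modes treated separately is a 34.9 kcal/mol barrier in free energy (low modes after Grimme, 1 M) above the separated molecules at ωB97M-V/def2-TZVP//B3LYP-D3(BJ)/def2-SVP in the gas phase.

So far every count has started from the separated molecules. The two partners also meet in a complex, the minimum at the reactant end of the path, and that complex offers a second zero. Counted from there, the same saddle point carries a 29.6 kcal/mol barrier in electronic energy above the complex of the two partners at ωB97M-V/def2-TZVP//B3LYP-D3(BJ)/def2-SVP in the gas phase. On the molar standard state this zero yields a 32.5 kcal/mol barrier in free energy (harmonic, 1 M) above the complex of the two partners at ωB97M-V/def2-TZVP//B3LYP-D3(BJ)/def2-SVP in the gas phase. How far apart do the two zeros lie? Counted from the complex of the two partners the barrier in electronic energy at B3LYP-D3(BJ)/def2-SVP in the gas phase is 6.6 kcal/mol higher than counted from the separated molecules. Keep basis-set superposition in mind: with a double-zeta basis, partners that sit close use each other's basis functions, so the complex and the saddle point both come out a few kcal/mol too low relative to the separated molecules.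

Where does the step lead? The path has a reaction energy of -48.2 kcal/mol in electronic energy between the minima at the two ends of the path at ωB97M-V/def2-TZVP//B3LYP-D3(BJ)/def2-SVP in the gas phase. The geometry level has a reaction energy of -52.9 kcal/mol in electronic energy between the minima at the two ends of the path at B3LYP-D3(BJ)/def2-SVP in the gas phase.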